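Every bond survives this step, and the start and the end carry the same connections: `c1([s:6][c:3](-[c:5]2[cH:2]ccc[c:7]2[C:10]#N)[c:8]([n:1]1)[C:11]([O:9]CC)=O)C1CCCCC1`. A thiazole ring holds N1, S6, C3 and C8, with a cyclohexyl group on the carbon between N1 and S6. C8 carries an ethyl ester through C11, which is bonded to a doubly bonded oxygen and to O9, and O9 bears the ethyl group. C3 is bonded to C5 of a benzene ring, and C10 of the cyano group is attached to C7 of that ring. Behind structures and energies stands OrbMol v2, a neural network potential. The moving part is the bond C3-C5, about which the thiazole ring and the benzene ring turn against each other, while the cyclohexyl group and the ethyl group lie away from that bond. Around C3-C5, C7 bears a cyano group, C2 bears a hydrogen, C8 bears an acyl carbon and S6 is bare. The step is a biaryl-type turn through the plane. Going through the plane brings C8 past C2 and S6 past C7.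

This drawing leaves several questions open. Do the rings reach a common plane at the transition state, or do they stop short of it? Does the bond C3-C5 stretch on the way? Which contacts tighten as the groups go by each other? Does the ester keep its place, or does it move along? What does the passage cost, and do the start and the end lie level? The answers are read from the computed path. The potential was trained to match ωB97M-V with def2-TZVPD.

The angle between the two ring planes reads 1° at the transition state, against about 60° at the start and about 80° at the end. The torsion C8-C3-C5-C7 measures -179° at the saddle point. C3-C5 runs from 1.47 Å through 1.48 Å at the saddle point to 1.48 Å. At the transition state, where C8 meets C2, C11···H2 is down to 2.23 Å, and where S6 passes C7, S6···C10 closes to 2.90 Å in the transition structure. A turn about C11-C8 comes with the motion.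

Counting starts at the first minimum, in gas-phase electronic energy, unless said otherwise. The passage carries a barrier of 7.8 kcal/mol in electronic energy and a free energy barrier of 8.4 kcal/mol at 298 K (Grimme's treatment of low modes). One starting conformer lies behind the barrier. The end minus the start comes to 0.9 kcal/mol in electronic energy, and the two count as level; in free energy at 298 K, end minus start is 0.5 kcal/mol. The passage with C8 facing C7 was not computed.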